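`[CH:4]#[N+:1][O-:5].CC[C:9](C)=[CH2:8]`

Let me start with the bonds. C4-C8 forms. O5-C9 forms. Those are the two new bonds, and nothing is marked as breaking outright. The partners are `[CH:4]#[N+:1][O-:5]` and `CC[C:9](C)=[CH2:8]`, and what I want at the end is `CC[C@@:9]1(C)[O:5][N:1]=[CH:4][CH2:8]1`.

I read the first partner atom by atom. C4 carries one hydrogen and is drawn with a triple bond to N1. N1 has a formal positive charge. O5 hangs on N1 and has a formal negative charge. The chain is C4, N1, O5, and its two ends are the atoms that get new bonds.

Now the alkene. C8 is the methylene end. C9 carries a methyl group and an ethyl group. In the product C9 is bonded to O5, and C8 is bonded to C4. I write that down and move on.

The drawn bonds inside the partners change too. C4-N1 drops to a double bond. C8-C9 drops to a single bond. I count the ring in the product: O5, N1, C4, C8, C9. Five atoms. At the transition state the reacting atoms also form a ring of five atoms.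

What is open? Where along the path does the transition state lie? How high is it? Do the bonds change in one go, or is there a pause on the way? How do the two new contacts stand at given points of the path?

I need a yardstick for the bonds: by bond order is meant the Wiberg bond order in the IAO basis, by charge the IAO charge. I need a convention for the energies as well: energies are given in electronic energy at B3LYP-D3(BJ)/def2-SVP in the gas phase, unless something else is named, and a barrier is counted from the complex of the two partners.

I take the shape of the path as my opening item. In the calculation, along the path the bonds change in one stage. Good, there is no intermediate for me to look for.

Now I walk from the reactant end. I want a point close to the top, and there I look at the two contacts between the partners, C4 to C8 and O5 to C9. The computed path says that at 25% of the stretch of the path in which the bonds change the electronic energy at B3LYP-D3(BJ)/def2-SVP in the gas phase is 13.8 kcal/mol above the complex of the two partners, with C4-C8 at 2.23 Å (bond order 0.28), O5-C9 at 2.48 Å (0.16).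

Where exactly is the top? On this path, the transition state comes at 26% of the stretch of the path in which the bonds change. And judged by how far the bond changes have come, the transition state is early.

I go on toward the product. The thing to watch is again the pair of new contacts, their lengths and their bond orders, plus the energy. Further on, at 48% of the stretch of the path in which the bonds change the electronic energy at B3LYP-D3(BJ)/def2-SVP in the gas phase is 5.8 kcal/mol above the complex of the two partners, with C4-C8 at 1.89 Å (bond order 0.67), O5-C9 at 2.29 Å (0.38).

Where does each new bond reach its midpoint of change? For the carbon-carbon contact, C4-C8 is half changed at 39% of the stretch of the path in which the bonds change. For the oxygen contact, O5-C9 is half changed at 55% of that stretch.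

That leaves the height. The path's own top gives a barrier in electronic energy above the complex of the two partners at B3LYP-D3(BJ)/def2-SVP in the gas phase that comes to 13.9 kcal/mol. On the same geometries, the second method yields a barrier in electronic energy above the complex of the two partners at ωB97M-V/def2-TZVP//B3LYP-D3(BJ)/def2-SVP in the gas phase that comes to 17.1 kcal/mol.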